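`CC/[C:7](=[CH:1]/[N-:3][N+:9]#[C:2]C)[CH3:8]`

H8-C2 and H8-C8 are the bonds to be made and broken in `CC/[C:7](=[CH:1]/[N-:3][N+:9]#[C:2]C)[CH3:8]>>CC[C:7](/[CH:1]=[N:3]\[N:9]=[CH:2]\C)=[CH2:8]`. The step drawn here, read from left to right, is a [1,6] shift of hydrogen from a methyl group, cis to the dipole on the far carbon of the vinyl group, to the nitrile carbon of an N-vinyl nitrile imine, giving an azine. This shift is one of two rival steps of this nitrile imine, and this calculation does not show it to beat the other, ring closure to a 4H-pyrazole. The reactant, `C[C:2]#[N+:9][N-:3]/[CH:1]=[C:7](\[CH3:8])CC`, is a neutral molecule that carries two formal charges, positive on N9 and negative on N3. Its nitrile carbon, C2, bears a methyl group and no hydrogen, and a triple bond joins C2 to N9. C8 is a methyl carbon with three hydrogens, H8 among them. The product, `[CH2:8]=[C:7](/[CH:1]=[N:3]\[N:9]=[CH:2]\C)CC`, is an open-chain azine with no formal charges. In it the H8-C8 bond is lost, and H8-C2 is the new bond. C8 is now a methylene end with two hydrogens, and C2 bears the former H8 beside its methyl group. C8-C7 rises to a double bond. C7-C1 drops to a single bond. C1-N3 rises to a double bond. N9-C2 drops from a triple to a double bond. Geometries, harmonic frequencies and energies are all computed at B3LYP-D3(BJ)/def2-SVP in the gas phase; the two reaction energies told here are taken between the reactant and the product, each at its lowest located minimum, as the product side's energy less the reactant side's; in this class one molecule becomes another. In electronic energy the reaction energy is -18.8 kcal/mol, with zero-point energy -18.0 kcal/mol: this step's correction comes to +0.8 kcal/mol. Zero-point energy is what vibrations hold even at absolute zero, and the correction is its change from the reactant side to the product side; no molecule is gained or lost here, so the correction reflects stiffer or softer vibrations, not more or fewer of them. Across all classes, over 17,607 computed steps in which one molecule becomes another (none larger than 26 non-hydrogen atoms), the corrections have their median at 0.0 kcal/mol; -0.9 kcal/mol to +1.9 kcal/mol holds four in five; without a class to go by, the rule by the count of molecules gives the estimate: the electronic reaction energy itself, with a margin of 1.9 kcal/mol. Counting this class alone, 99 steps give a median correction of +0.7 kcal/mol, four in five between +0.3 kcal/mol and +1.0 kcal/mol; this step's own correction lies inside that range. The class's own rule puts the reaction energy with zero-point energy of a further step of the class at its electronic reaction energy plus 0.7 kcal/mol, margin 0.4 kcal/mol, that range's farthest reach from its median, which covers at least four in five of the counted steps; a margin here is on the correction alone, not on the reaction energy's own accuracy; the class's margin, 0.4 kcal/mol, is more than half of its median correction's 0.7 kcal/mol: the class's rule tells the sign of the correction rather than its size. On this step the rule by the count of molecules adds nothing: -18.8 kcal/mol against -18.0 kcal/mol computed, 0.8 kcal/mol apart, inside the count's margin of 1.9 kcal/mol. The class's rule yields -18.8 kcal/mol plus 0.7 kcal/mol, that is -18.1 kcal/mol, and leaves 0.1 kcal/mol to the computed -18.0 kcal/mol: inside the class's margin of 0.4 kcal/mol; of the two the class's rule lands nearer.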